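`CC(C)(C)[CH2:9][C:2][Cl:6]`

Short step, worth keeping straight, so start with the drawing. C9 carries a tert-butyl group and two hydrogens, one of them the named H9, and it is joined to C2. C2 has two bonded neighbours as drawn, C9 and Cl6, and carries no hydrogen at all. The reaction as drawn is `CC(C)(C)[CH2:9][C:2][Cl:6]>>CC(C)(C)/[CH:9]=[CH:2]/[Cl:6]`. As drawn, from left to right, this step is a 1,2-shift of hydrogen in a singlet carbene.

Now read the two sides against each other. H9 sits on C9 on the left and on C2 on the right, so H9-C2 forms and H9-C9 breaks. C9-C2 rises to a double bond in the drawing. Counting neighbours, C9 goes from four to three and C2 from two to three. Cl6 stays on C2 on both sides of the arrow, and the tert-butyl group stays on C9. Its own bonds are drawn alike on both sides, so the whole change in the drawing comes down to H9 and the two carbons it moves between.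

Conventions for these notes come next. Energies are given in electronic energy at B3LYP-D3(BJ)/def2-SVP in the gas phase and a barrier is counted from the minimum at the reactant end of the path, unless something else is named. Likewise, by bond order is meant the Wiberg bond order in the IAO basis, by charge the IAO charge.

Start with H9 on C9 and its distance to C2. 2% of the way along the stretch of the path in which the bonds change, the electronic energy at B3LYP-D3(BJ)/def2-SVP in the gas phase lies 2.7 kcal/mol above the minimum at the reactant end of the path; H9-C2 measures 1.84 Å (bond order 0.10), H9-C9 measures 1.13 Å (0.82).

Where does the transition state lie? The transition state lies at 52% of the stretch of the path in which the bonds change.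

How far have the two bonds to H9 come at that saddle point? The two forming and breaking bonds have made 47% of their change in bond order at the transition state, on average: by that measure (under 40% early, over 60% late) it is central; where it lies on the way, in per cent of the stretch, is another measure.

How high is the saddle point? The calculation gives a barrier of 10.1 kcal/mol at B3LYP-D3(BJ)/def2-SVP in the gas phase, in electronic energy, above the minimum at the reactant end of the path. Right beside it stands a barrier of 9.4 kcal/mol at ωB97M-V/def2-TZVP//B3LYP-D3(BJ)/def2-SVP in the gas phase, in electronic energy, above the minimum at the reactant end of the path.

Along the path the bonds change in one stage.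

Next stop on the path: the distances from H9 to C2 and to C9 once again. 96% of the way along the stretch of the path in which the bonds change, the electronic energy at B3LYP-D3(BJ)/def2-SVP in the gas phase lies 15.5 kcal/mol below the minimum at the reactant end of the path; H9-C2 measures 1.13 Å (bond order 0.88), H9-C9 measures 1.74 Å (0.05).

From the point at 96% of that stretch the energy has 44.7 kcal/mol yet to fall to the minimum at the product end of the path. For the step as drawn, the calculation finds a -60.2 kcal/mol reaction energy at B3LYP-D3(BJ)/def2-SVP in the gas phase, in electronic energy, between the minima at the two ends of the path.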